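`c1ccc(/[CH:9]=[CH:2]/[CH2:7][O:4][CH:1]=[CH2:3])nc1`

The ring to keep in view has six atoms, going round as C3, C1, O4, C7, C2, C9, and the calculated saddle point has this ring in a boat shape. Now the molecule that supplies them, written plainly as `C=COC/C=C/c1ccccn1` and with its labels as `c1ccc(/[CH:9]=[CH:2]/[CH2:7][O:4][CH:1]=[CH2:3])nc1`. It is an open-chain ether, and O4 is its oxygen. On one side of O4 sits a vinyl group: C1 is the carbon bonded to the oxygen and carries one hydrogen, and C3 is the terminal methylene. On the other side sits C7, a methylene, joined to C2. C2 is double-bonded to C9, and that alkene is drawn trans, with C7 and the pyridine ring on opposite sides. The pyridine ring on C9 is the one substituent on the six reacting atoms; it is attached through the ring carbon next to the nitrogen, so the nitrogen stands one atom removed from C9 and outside the ring of reacting atoms. Every other position on these six atoms is hydrogen.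

The new carbon-carbon bond C3-C9 forms between the vinyl methylene and the pyridine-bearing carbon, and O4-C7 breaks. In the same step C1-O4 rises to a double bond and C7-C2 rises to a double bond, while C3-C1 drops to a single bond and C2-C9 drops to a single bond.

The product is `C=C[C@@H](CC=O)c1ccccn1`, labelled `c1ccc([C@H:9]([CH2:3][CH:1]=[O:4])[CH:2]=[CH2:7])nc1`. C1 is now an aldehyde carbon with O4 as its carbonyl oxygen, and C3 is a methylene linking C1 to C9. C2 and C7 make up a new vinyl group with C7 as its terminal methylene, and this group hangs on C9. The pyridine ring stays on C9. So C9 now bears a hydrogen, the pyridine ring, the vinyl group and the aldehyde arm, which makes it a stereocentre, drawn here as one enantiomer.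

As drawn, this reaction is a Claisen-type [3,3]-sigmatropic rearrangement of an allyl vinyl or allyl aryl ether, sulfide or amine; a card of that class is counted over 54 such reactions that we have computed ourselves, each with a path that joins its two ends; all of them are computed here along the path that passes through a boat-shaped saddle point, start from a 6-substituted allyl vinyl ether, and vary in the (E) group on the end carbon of the allyl part. Energies are electronic energies at ωB97M-V/def2-TZVP//B3LYP-D3(BJ)/def2-SVP in the gas phase; a barrier counts from the minimum at the reactant end of the path. Eight of ten barriers of the card lie between 35.6 kcal/mol and 38.0 kcal/mol; the median is 37.1 kcal/mol. As an estimate for a member left out, the median of the others has a mean absolute error of 0.7 kcal/mol; for 93% of the members it lies within two kcal/mol. Left out in its turn, this reaction is given 37.1 kcal/mol. The calculation gives a barrier of 37.0 kcal/mol. Against the card's middle eight tenths this barrier lies inside the span. The estimate is 0.1 kcal/mol too high; this miss is smaller than the card's mean error, 0.7 kcal/mol. At the saddle point, C3-C9: between 2.40 Å and 2.48 Å in eight of ten of the card's reactions, 2.45 Å by the card's estimate, 2.45 Å in the calculation; O4-C7: between 1.98 Å and 2.08 Å in eight of ten of the card's reactions, 2.03 Å by the card's estimate, 2.04 Å in the calculation. As judged by how far its bonds have changed, the saddle point is central.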